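Read off the drawn structures, the reactant `O=[CH:3][CH2:9]/[CH:8]=[CH:5]/O` is an open chain. The aldehyde carbon C3 is bonded to the methylene carbon C9, C9 is bonded to C8, and C8 is double-bonded to C5, which carries a hydroxyl group. The product `O=[CH:3][C@@H:8]1[C@@H:5](O)[CH2:9]1` holds a three-membered ring of C8, C5 and C9, with the formyl group on C8 and the hydroxyl group on C5. Setting the two drawings side by side gives the list of changes. C9-C5 forms and closes the ring. C3-C8 forms as the new bond to the formyl carbon. C9-C3 breaks. C5-C8 drops to a single bond. The four reacting atoms make up a ring of four at the transition state.

What would one anticipate from these drawings alone? The forecaster reasoned that the hydroxyl group should push electron density toward C8, so that C8 would reach for the formyl carbon. It thought that the carbonyl group could also steady negative character building on C9 as the formyl group departs. The forecaster pictured a bridged arrangement, with C3 expected to lie at roughly equal distances from C9 and C8 and the departing bond expected to be somewhat the longer. The forecaster judged that the breaking bond would have given up much of its order while the new bond to C8 would be only partly made, so that C9-C3 should be the bond further along. On the energy, the forecaster argued that a three-centre shift coupled to closure of a small ring should be costly.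

The geometry comes first. The calculation gives C9-C5 at 2.11 Å and C3-C8 at 1.54 Å and C9-C3 at 1.70 Å at the transition state. On the new bond to the formyl carbon: the forecast of 2.05 Å for C3-C8 came out 0.51 Å too long. On the bond to the methylene carbon: the forecast of 2.15 Å for C9-C3 came out 0.45 Å too long.

How far has each bond changed at this one geometry? A convention is needed here: by bond order is meant the Wiberg bond order in the IAO basis, by charge the IAO charge, at B3LYP-D3(BJ)/def2-SVP on the data set's geometries. For the bonds at the formyl carbon the calculation gives a C3-C8 bond order of 0.85 at the transition state and a C9-C3 bond order of 0.64. As shares of the whole change, C3-C8 stands at 84% of its change in bond order, and C9-C3 stands at 35% of its change in bond order. On these two bonds: the blind forecast that C9-C3 would be further along than C3-C8 at the transition state does not hold: at the transition state, C3-C8 is further along than C9-C3. The ring closure is a separate matter, and there C9-C5 stands at 41% of its change in bond order at the transition state. Between the two forming bonds, at the transition state, C3-C8 is further along than C9-C5. The former double bond shows a C5-C8 bond order of 1.23 at the transition state. Over the whole set, the three forming and breaking bonds have made 53% of their change in bond order on average, and the saddle point is central.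

Where does the charge sit on the four-membered array? The calculation puts a charge of -0.28 e on C9 at the transition state and a charge of -0.20 e on C8. The other two atoms carry a charge of 0.21 e on C3 and a charge of 0.18 e on C5.

Only now does the question of height arise, and with it a statement of what the energies are: the level is B3LYP-D3/TZVP in the gas phase and the energies are given in electronic energy, unless something else is named; a barrier is counted from the reactant as the data set optimised it on its own. The RGD1 data set reports no path followed from this saddle point at a DFT level; it assigned the saddle point to this reaction with a trained classifier; the energies, at B3LYP-D3/TZVP, are the set's own, and the bond orders and charges are ours, at B3LYP-D3(BJ)/def2-SVP on the set's geometries. The assignment of this saddle point to the reaction rests on that statement and on nothing further. For the forward direction the calculation gives a 75.1 kcal/mol barrier in electronic energy at B3LYP-D3/TZVP in the gas phase (above the reactant as the data set optimised it on its own). On the height: the blind forecast of 55.0 kcal/mol for the barrier in electronic energy at B3LYP-D3/TZVP in the gas phase (above the reactant as the data set optimised it on its own) came out 20.1 kcal/mol too low. The comparison of the two sides comes out as a 7.2 kcal/mol reaction energy in electronic energy at B3LYP-D3/TZVP in the gas phase (between the molecules of the two sides, each as the data set optimised it on its own). For the way back from the cyclopropane, the calculation gives a 67.9 kcal/mol reverse barrier in electronic energy at B3LYP-D3/TZVP in the gas phase (above the product as the data set optimised it on its own).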